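`C[C@@:3]1(c2ccncc2)[CH2:5][C:9](=O)[O:8]1>>C[C:3](c1ccncc1)=[CH2:5].O=[C:9]=[O:8]`

`CCC[C@@:3]1(C)[CH2:5][C:9](=O)[O:8]1>>CCC[C:3](C)=[CH2:5].O=[C:9]=[O:8]`

The pair shown is made of two reactions of a single class: from left to right as drawn, a loss of carbon dioxide from a beta-lactone ([2+2] cycloreversion to an alkene) each time.

The 4-pyridyl member and the propyl member both start from a four-membered lactone ring and end as two separate molecules. In each, the ring on the left-hand side runs through C3, C5, C9 and O8: C3 is the ring carbon bearing two groups, C5 the ring methylene, C9 the carbonyl carbon, and O8 the ring oxygen that links C9 back to C3. On the right-hand side stand an alkene, which holds C3 and C5, and carbon dioxide, which holds C9 and O8. Two ring bonds are gone on that side: C5-C9 breaks and C3-O8 breaks. C3-C5 rises to a double bond, and O8-C9 rises to a double bond.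

One group on C3 changes from one member to the other. In the 4-pyridyl member it is a pyridine ring, joined through the carbon opposite its nitrogen; in the propyl member it is a straight chain of three carbons, joined through its end carbon. That group sits directly on C3, an atom whose bonds change: on the left-hand side on the ring carbon bonded to O8, on the right-hand side on the alkene carbon double-bonded to C5.

Neither the kind of energy nor the level changes: each number is an electronic reaction energy at B3LYP-D3(BJ)/def2-SVP; right-hand side less left-hand side, taken between the separate, relaxed molecules of the two sides: that is either member's reaction energy; which member has the lower, that is the more negative, reaction energy is said only for differences above 1.0 kcal/mol; structures are not part of the comparison: reactants and products are the gas-phase ones in both media.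

The 4-pyridyl member has a reaction energy of -9.0 kcal/mol in the gas phase, the propyl member one of -6.1 kcal/mol: the 4-pyridyl member is lower in reaction energy by 2.9 kcal/mol.

In a conductor-like polarizable continuum model of toluene the 4-pyridyl member shows a reaction energy of -7.6 kcal/mol, the propyl member one of -4.3 kcal/mol; the two differ by 3.3 kcal/mol, with the 4-pyridyl member the lower.

On paper, the propyl member's reaction forwards and the 4-pyridyl member's backwards add up to an exchange, whose energy is the propyl member's reaction energy less the 4-pyridyl member's.

The shifts from the gas phase to the conductor-like model of toluene are +1.4 kcal/mol (the 4-pyridyl member) and +1.8 kcal/mol (the propyl member); the difference reads +2.9 kcal/mol in the gas phase and +3.3 kcal/mol in the conductor-like model of toluene and so changes by 0.4 kcal/mol.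

For this class the count runs over 196 pairs, which draw on 106 reactions: 0.3 kcal/mol is the median size of a difference's change, 1.4 kcal/mol that of a reaction energy's shift; in eight pairs out of ten the change is 0.5 kcal/mol or less; ranking is possible in the gas phase for 140 pairs: in the conductor-like model of toluene the ranking comes out the same in 133, opposite in none, too close to call in 7; that count includes this pair.

If a further pair from the class is to be judged, the difference in the gas phase is kept as the estimate in the conductor-like model of toluene, with 0.5 kcal/mol either way covering eight cases out of ten; the ranking is kept in 133 of 140 ranked pairs; single reaction energies are shifted at least twice as much, 1.4 kcal/mol against 0.3 kcal/mol in the median; the counts compare one setting with the other and give no verdict on the continuum model.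

The rule, applied to this pair, misses by 0.4 kcal/mol, within the 0.5 kcal/mol allowed; the 4-pyridyl member stays the lower member, in the gas phase and in the conductor-like model of toluene.

How often such an estimate holds was counted on some computed cases of the class; for further cases it may hold less often.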